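Student: In `CC[C:9](=[O:7])[CH:2](O)[OH:1]>>CC[CH:9]([OH:7])[C:2](O)=[O:1]`, which bonds have to be made and broken, and how high is the barrier?

Tutor: C9-H2 and O7-H1 have to be made, and C2-H2 and O1-H1 have to be broken. In this step a carbon-hydrogen bond forms, a hydrogen-oxygen bond forms, a carbon-hydrogen bond breaks, a hydrogen-oxygen bond breaks, a carbon-oxygen single bond becomes a double bond and a carbon-oxygen double bond becomes a single bond; the steps of its class, steps that start from one molecule, taken from two public data sets and computed anew, all share this pattern of bonds between the same elements. Of a structure only the changing bonds, and which of them have an atom in common, decide on membership; 10 non-hydrogen atoms is the largest member's size. The reactant has a chain of four carbons. An ethyl group stands on the ketone carbon C9, which carries the double bond to O7 and is joined to C2. C2 is the carbon of a geminal diol: it bears H2, the hydroxyl oxygen O1 with its hydrogen H1, and a second hydroxyl group that has no label. Two hydrogens change their partners in this step. H2 leaves C2 and ends on C9, a transfer from carbon to carbon, and H1 leaves O1 and ends on O7, a transfer from oxygen to oxygen. At the saddle point the reacting atoms form a ring of six atoms: C9, O7, H1, O1, C2 and H2. C2-O1 rises to a double bond and C9-O7 drops to a single bond. The product is a carboxylic acid, with C2 as its acid carbon, and C9 now bears the former H2 and the new hydroxyl group O7-H1. C9 has three neighbours in the reactant and four in the product, while C2 has four and three. Neither side carries a formal charge. In this class one molecule passes through the saddle point; its barriers here are measured from the minimum at the reactant end of the path, at B3LYP-D3(BJ)/def2-SVP, gas phase, on that level's own geometries and harmonic frequencies. Vibrations keep half a quantum each even at absolute zero: the zero-point energy; its change on the way to the saddle point goes into the barrier. With zero-point energy the barrier of this step reads 36.5 kcal/mol, in electronic energy 39.8 kcal/mol: they differ by the correction, -3.3 kcal/mol. Among 76 steps of this class the correction runs from -5.1 kcal/mol to -3.3 kcal/mol in four cases of five, with -4.2 kcal/mol as its median; the step told here lies at the upper end of that range. To estimate a further step of this class, take 4.2 kcal/mol off its electronic barrier and expect to be within 0.9 kcal/mol, as for at least four in five counted steps. Here: 39.8 kcal/mol less 4.2 kcal/mol leaves 35.6 kcal/mol, against 36.5 kcal/mol computed: 0.9 kcal/mol apart, inside the margin.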